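The forecaster's first thought concerned a chain of three nitrogen atoms meeting a carbon-carbon triple bond. The reaction as drawn is `C/[N:3]=[N+:4](\C)[N-:5]C(=O)C(F)(F)F.COC(=O)C[C:6]#[CH:2]>>COC(=O)C[C:6]1=[CH:2][N:3](C)[N:4](C)[N:5]1C(=O)C(F)(F)F`. As drawn, from left to right, this step is a 1,3-dipolar cycloaddition of an azimine to an alkyne. Partner A is `C/[N:3]=[N+:4](\C)[N-:5]C(=O)C(F)(F)F`, which bears N3, N4 and N5, and partner B is `[CH:2]#[C:6]CC(=O)OC`, which bears C2 and C6.

The drawing settles a good deal. In partner A the chain runs N3, N4, N5. N3 and N4 each carry a methyl group. N4 bears the formal positive charge, and N5 bears the formal negative charge and the trifluoroacetyl group. In partner B, C2 carries a hydrogen, and C6 carries the methylene arm that ends in the methyl ester. Two bonds form, N3-C2 and N5-C6, and they close a five-membered ring of three nitrogens and two carbons. N3-N4 drops to a single bond, and the triple bond C2-C6 is drawn double in the product.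

The forecaster reasoned that the methyl group would leave N3 as the electron-rich end of the chain. It reasoned that the trifluoroacetyl group would pull density into its carbonyl and make N5 the less nucleophilic end. The forecaster judged that C2 would be the more exposed and more electrophilic end of the alkyne, and that the arm on C6 would be a weak substituent. From this pairing the forecaster expected N3-C2 to be clearly the shorter of the two distances at the transition state, and it expected both to stay well above covalent length. The forecaster reasoned that this dipole would be reactive and polarized, and that the alkyne would be unactivated. The forecaster thought that distorting the linear alkyne and bending the dipole should make up the main cost of the barrier. The forecaster judged that a fair amount of bond formation would be needed, and it reasoned that the alkyne would be only partly bent. The forecaster concluded that the transition state would be central.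

The saddle point of this step has a single imaginary frequency of 398i cm-1. Along the path the bonds change in one stage. Of the two forming bonds, the optimised saddle structure shows N3-C2 measuring 2.03 Å at the transition state, against N3-C2 measuring 1.40 Å at the product end of the path. The blind forecast of 2.15 Å for N3-C2 at the transition state came out 0.12 Å too long, which counts as a hit. Turning to the nitrogen that carries the trifluoroacetyl group, the path shows N5-C6 measuring 2.23 Å, against N5-C6 measuring 1.44 Å at the product end of the path. The blind forecast of 2.40 Å for N5-C6 at the transition state came out 0.17 Å too long.

Distances are one measure of the bonds and electron sharing is another. For that second measure, bond orders are Wiberg bond orders in the IAO basis and charges are IAO charges, at B3LYP-D3(BJ)/def2-SVP. The bond order of N3-C2 at the transition state, 0.40, is larger than that of N5-C6, 0.27. The bonds already present in the partners appear as N3-N4 with a bond order of 1.33 at the transition state, N4-N5 with a bond order of 1.22 and C2-C6 with a bond order of 2.45. The motion across the saddle point can be divided as well: of the stretching of the two forming bonds in the imaginary mode, N3-C2 makes up 55%. In terms of progress, N3-C2 has made 36% of its change in bond order at the transition state, and N5-C6 has made 27% of its change in bond order. On average the two forming bonds stand at 31% of their change in bond order. The blind forecast that the transition state would be central does not hold: this is an early transition state.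

The charges on the atoms at the ends of the chain move along the way. The path runs from -0.24 e on N3 at the reactant end of the path to -0.17 e on N3 at the transition state. At the other terminus it runs from -0.34 e on N5 at the reactant end of the path to -0.26 e on N5 at the transition state. On the alkyne, the path starts with -0.25 e on C2 at the reactant end of the path and reaches -0.20 e on C2 at the transition state.

The energies remain. Barriers are counted from the complex of the two partners; unless something else is named they are given in electronic energy, in the gas phase, at ωB97M-V/def2-TZVP//B3LYP-D3(BJ)/def2-SVP. Bending the two partners into their saddle geometries has a price: the electronic distortion energy of partner A at B3LYP-D3(BJ)/def2-SVP in the gas phase, 13.1 kcal/mol, is larger than that of partner B, 10.1 kcal/mol. Once distorted, the partners meet with an electronic interaction energy of -22.5 kcal/mol between the two distorted partners at the transition state at B3LYP-D3(BJ)/def2-SVP in the gas phase. The step as a whole has a reaction energy in electronic energy between the minima at the two ends of the path at ωB97M-V/def2-TZVP//B3LYP-D3(BJ)/def2-SVP in the gas phase that comes to -48.5 kcal/mol. For the climb itself the calculation gives a barrier in electronic energy above the complex of the two partners at ωB97M-V/def2-TZVP//B3LYP-D3(BJ)/def2-SVP in the gas phase that comes to 18.4 kcal/mol. The blind forecast of 18.0 kcal/mol for the barrier in electronic energy above the complex of the two partners at ωB97M-V/def2-TZVP//B3LYP-D3(BJ)/def2-SVP in the gas phase came out 0.4 kcal/mol too low, which counts as a hit.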